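What can be read off the drawing before any number is asked for? The reactant `CC/[C:7](=[N:9]/[CH2:1]C)[N:2](C)C` has one central carbon, C7, which bears an ethyl group, a double bond to N9 and a single bond to N2. N2 bears two methyl groups. N9 bears an ethyl group through its methylene carbon C1. The products are `CC[C:7]#[N:9]` and `C[N:2](C)[CH2:1]C`. Set side by side, the drawings demand three things: C1-N2 forms, C1-N9 breaks, and N2-C7 breaks. The reacting atoms C1, N9, C7 and N2 make a ring of four.

What would one expect of such a step? The forecaster reasoned that a saturated carbon bonded to two nitrogens on the same side is a poor arrangement for displacement, so it expected a very high barrier. It also thought that the lone pair on N2 would have to give up its conjugation with the double bond, at a further cost. The forecaster pictured C1 as a cation-like ethyl unit between the two nitrogens, with C1-N9 expected to be strongly stretched. The forecaster argued that N2 and N9 are both anchored on C7 and that N2 should stay near C1, so it expected N2-C7 to be weakened but only moderately stretched. From this the forecaster concluded that C1-N9 would be the bond further along.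

The RGD1 data set gives the saddle point and the energies: electronic energies at B3LYP-D3/TZVP in the gas phase, each side as the set optimised it, each molecule on its own. Ours, on the set's geometries, are the bond orders (Wiberg, IAO basis) and the IAO charges, at B3LYP-D3(BJ)/def2-SVP. The set assigned the saddle point to this reaction with a trained classifier, and it reports no path followed from it at a DFT level.

How long are the three bonds at the saddle point? The optimised structure shows C1-N2 at 2.13 Å and C1-N9 at 2.33 Å and N2-C7 at 1.51 Å at the transition state. For the breaking bond at the ethyl carbon, the forecast of 2.10 Å for C1-N9 is 0.23 Å shorter than the calculated value. The forecast of 1.65 Å for N2-C7 is 0.14 Å longer than the calculated value and counts as a hit.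

Lengths alone do not say how much bonding remains, and the bond orders speak to that: the bond order of C1-N9 at the transition state, 0.39, is smaller than that of N2-C7, 0.84. As shares of the whole change, C1-N9 has made 62% of its change in bond order at the transition state, and N2-C7 has made 14% of its change in bond order. On the two breaking bonds, the blind forecast that C1-N9 would be further along than N2-C7 at the transition state holds: at the transition state, N2-C7 is less advanced than C1-N9. What of the new bond? C1-N2 has made 41% of its change in bond order at the transition state. Where does the saddle point stand overall? On average the three forming and breaking bonds stand at 39% of their change in bond order, and this is an early transition state.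

Only now the question of height. The calculation finds a barrier above the reactant that comes to 78.0 kcal/mol. As to that height, the blind forecast of 88.0 kcal/mol for the barrier lies 10.0 kcal/mol over the calculated value. How do the two sides compare? Between them lies a 3.1 kcal/mol reaction energy. For the way back the data set has a 74.9 kcal/mol reverse barrier above the separate products.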